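`[CH2:7]=[S+:1][O-:8].O=C/[CH:9]=[CH:2]/c1ccco1`

How large is the correction to the barrier of this step, and what margin do I keep on a further step of its class?

C9 carries the formyl group, C2 carries a furan ring, and these two carbons share the double bond of the alkene in the reaction as drawn: `[CH2:7]=[S+:1][O-:8].O=C/[CH:9]=[CH:2]/c1ccco1>>O=C[C@H:9]1[CH2:7][S:1][O:8][C@@H:2]1c1ccco1`.

The step drawn here, read from left to right, is a 1,3-dipolar cycloaddition of a sulfine (a thiocarbonyl oxide) to an alkene.

The sulfine `[CH2:7]=[S+:1][O-:8]` is the dipole: C7 is its methylene end, S1 is its middle atom with the formal positive charge, and O8 is its oxygen end with the formal negative charge. The alkene partner is `O=C/[CH:9]=[CH:2]/c1ccco1`. Two bonds form, C7-C9 and O8-C2. C7-S1 drops to a single bond, and C9-C2 drops to a single bond. The product holds a new ring through C9, C7, S1, O8 and C2, with no formal charge on S1 or O8, and with the formyl group on C9 and the furan ring on C2 as substituents of that ring. The saddle point in question is the endo, s-cis one, with the formyl group as the reference group, and there the reacting atoms form a ring of five atoms.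

B3LYP-D3(BJ)/def2-SVP, gas phase, for energies, geometries and harmonic frequencies alike; in this class two molecules meet at the saddle point, and both barriers count from the separated molecules.

The energy that vibrations keep at absolute zero, the zero-point energy, differs between starting point and saddle point: that difference is added to the electronic barrier.

This step's barrier is 5.8 kcal/mol in electronic energy and 7.3 kcal/mol with zero-point energy: a correction of +1.5 kcal/mol.

Four in five of 491 counted steps of the class show a correction from +1.3 kcal/mol to +1.8 kcal/mol, median +1.5 kcal/mol; this step's correction lies inside that range.

An estimate for a further step of the class: its electronic barrier and 1.5 kcal/mol on top, give or take 0.3 kcal/mol; at least four counted steps in five bear that out.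

Here: 7.3 kcal/mol by the sum, 7.3 kcal/mol by the calculation: 0.0 kcal/mol apart, inside the margin. The def2-SVP basis is too small for the bonds of oxidised sulfur. This step's electronic barrier is better taken from ωB97M-V/def2-TZVP, which on the same geometries gives 17.2 kcal/mol.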